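`C[C:6]1=[C:2](c2ccco2)[O:9][C:4](=[O:7])[C:5]1=[O:1]`

Look at the left side and you have a methyl group on C6, a furan ring on C2, and two carbonyl oxygens next door, O1 on C5 and O7 on C4, all around one ring: `C[C:6]1=[C:2](c2ccco2)[O:9][C:4](=[O:7])[C:5]1=[O:1]>>C[C:6]([C:2](c1ccco1)=[O:9])=[C:5]=[O:1].[C-:4]#[O+:7]`. As drawn, from left to right, this step is a loss of carbon monoxide from a furan-2,3-dione to an alpha-oxoketene.

What is the starting molecule? It has a central ring of five atoms, running C6, C2, O9, C4, C5 and back to C6. C6 and C2 share the one double bond inside that ring. O9 is the ring oxygen, bonded to C2 and to C4. C4 carries two oxygens, O7 outside the ring and O9 inside it: this is the carbonyl carbon of a cyclic ester. C5 is a ketone carbon, with O1 outside the ring, and it stands between C4 and C6. The two carbonyl carbons are direct neighbours.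

Which bonds have to break? Two, and both are at C4: O9-C4 and C4-C5. These are the two ring bonds of C4, and once they are broken the ring is open and C4 keeps O7 alone. No new bond forms between atoms that were apart; every other change is one of bond order. C4-O7, a double bond in the ring, is drawn as the triple bond of carbon monoxide, with a formal negative charge on C4 and a formal positive charge on O7. O9-C2 rises to a double bond, C6-C2 drops to a single bond, and C5-C6 rises to a double bond. The drawing shows a double bond between C5 and O1 on both sides of the arrow.

What is new in the open chain? C2 is now a ketone carbon bearing the furan ring, and C6, still bearing its methyl group, is the end of a ketene unit whose central carbon is C5.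

In this class one molecule passes through the saddle point; level, geometries and harmonic frequencies: B3LYP-D3(BJ)/def2-SVP; an ideal gas, 298.15 K, 1 atm; barriers count from the reactant at its lowest located minimum. The Gibbs free energy of activation is the electronic barrier plus the changes in zero-point energy and thermal enthalpy, plus the entropy term, which is minus the temperature times the change in entropy. In electronic energy 34.7 kcal/mol, in free energy 30.8 kcal/mol: this reaction's correction comes to -3.9 kcal/mol. The entropy term alone comes to -1.9 kcal/mol: a single molecule keeps its translation and nearly all its rotation on the way to the saddle point. Four in five of 313 counted reactions of the class show a correction from -4.5 kcal/mol to -3.2 kcal/mol, median -4.0 kcal/mol; here it lies inside that range. Among these reactions a correction of -4.0 kcal/mol brought the electronic barrier to the one in free energy, within a margin of 0.8 kcal/mol, in at least four cases in five. 34.7 kcal/mol less 4.0 kcal/mol leaves 30.7 kcal/mol; computed: 30.8 kcal/mol; the gap, 0.1 kcal/mol, lies inside the margin.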